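Which groups sit on or next to the reacting atoms in `O=[c:4]1[o:9][n:3][c:6]([CH2:1]c2ccc(-c3ccc(Br)cc3)cc2)[o:8]1>>O=[C:4]=[O:9].Brc1ccc(-c2ccc([CH2:1][N:3]=[C:6]=[O:8])cc2)cc1`? The reactant `O=c1onc(Cc2ccc(-c3ccc(Br)cc3)cc2)o1` is a five-membered ring of two carbons, two oxygens and one nitrogen, with one side chain and one exocyclic carbonyl oxygen.

Which atom carries what? Going round the ring, the atoms run C4, O9, N3, C6, O8, and O8 closes back on C4. C6 bears the one substituent of the ring, the methylene carbon C1. C1 bears two hydrogens and a phenylene ring; the opposite position of that ring holds a second phenyl ring, and this one has bromine opposite its own link. C4 is the carbonyl carbon, and besides its exocyclic oxygen it has the ring oxygens O8 and O9 as neighbours. N3 is joined to O9 by a single bond and to C6 by a double bond, and it bears no substituent.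

What stands on the other side of the arrow? Two molecules: `O=[C:4]=[O:9]`, built from C4, O9 and the exocyclic oxygen, and `[O:8]=[C:6]=[N:3][CH2:1]c1ccc(-c2ccc(Br)cc2)cc1`, in which C1 carries N3 and the chain runs on through C6 to O8. The two aryl rings and the bromine stand the same on both sides.

As drawn, from left to right, this step is a loss of carbon dioxide from a dioxazolone to an isocyanate (the Lossen type).

Which bonds change? One bond forms, C1-N3. Three bonds break: C1-C6, N3-O9 and C4-O8. C6-O8 rises to a double bond, and O9-C4 rises to a double bond. The methylene carbon thus moves from C6 to N3, and the five-membered ring is gone from both products.

How does this read atom by atom? N3 has O9 and C6 as neighbours on the left of the arrow, and C1 and C6 on the right. C6 has C1, N3 and O8 on the left, and N3 and O8 on the right. C4 has three oxygens on the left and two on the right. O8 is bonded to C4 and C6 on the left, and to C6 alone on the right. O9 is bonded to N3 and C4 on the left, and to C4 alone on the right. Of the five ring atoms, C4 and O9 end in carbon dioxide, while N3, C6 and O8 end in the isocyanate.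

A bond's progress is the share made of its change in Wiberg bond order from end to end of the path; the energies, electronic, in the gas phase, at B3LYP-D3(BJ)/def2-SVP, count from the minimum at the reactant end of the path. 37.1 kcal/mol up to the saddle point, -44.8 kcal/mol from end to end of the path. The saddle point has C1-N3 at 2.24 Å (bond order 0.12), C1-C6 at 1.58 Å (bond order 0.80), N3-O9 at 1.93 Å (bond order 0.35) and C4-O8 at 2.16 Å (bond order 0.18). At the saddle point the four forming and breaking bonds have come 44% of their way on the mean; its class, 65 steps computed alike, has a median of 45%, with eight of ten from 44% to 46%: this step lies at the lower edge of that span. Halved at the median of their reaction energies, -46.0 kcal/mol, these steps show a median of 45% at the saddle points of the more downhill half and of 46% in the other half: in this class the two halves do not part clearly; this step is of the less downhill half. Three classes computed alike, in the order of their median reaction energies, each with that median and with the median of how far the bonds have come at its saddle points: this step's own class, 65 steps: -46.0 kcal/mol, 45%; 90 steps of the kind a [3,3]-sigmatropic rearrangement of an allylic imidate to an amide (the Overman type): -19.1 kcal/mol, 45%; 509 steps of the kind a Cope rearrangement: -2.0 kcal/mol, 49%.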